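`CO[C:7](=[O:9])[N-:1][N+:6]#[C:8]c1ccc([N+](=O)[O-])cc1>>CO[c:7]1[o:9][c:8](-c2ccc([N+](=O)[O-])cc2)[n:6][n:1]1`

`CO[C:7](=[O:9])[N-:1][N+:6]#[C:8]c1ccc(C(F)(F)F)cc1>>CO[c:7]1[o:9][c:8](-c2ccc(C(F)(F)F)cc2)[n:6][n:1]1`

The two reactions shown share their class: either one, taken from left to right as drawn, is a ring closure of an N-acyl nitrile imine to a 1,3,4-oxadiazole.

The single change between the two structures is the group carried by C8: a 4-nitrophenyl group in the 4-nitrophenyl member, a 4-(trifluoromethyl)phenyl group in the 4-(trifluoromethyl)phenyl member. On both sides of each reaction this group is bonded directly to C8, an atom whose bonds change. The atoms that differ stand at the ring position opposite that attachment, the nitro group in the 4-nitrophenyl member and the trifluoromethyl group in the 4-(trifluoromethyl)phenyl member, further off from C8 and O9.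

The left-hand side of each reaction is one open-chain molecule. C8 is triple-bonded to N6, which carries a positive formal charge; N6 is bonded to N1, which carries a negative formal charge; N1 is bonded to C7, the carbonyl carbon of a methyl ester, with O9 as its carbonyl oxygen. The right-hand side is again one molecule, now with a five-membered ring of O9, C7, N1, N6 and C8, and the methoxy group on C7. In both members C8-O9 is the new bond, and it closes the ring. No pair of atoms loses its connection. Drawn with alternating double bonds, the ring shows further changes: C7-O9 drops to a single bond, N1-C7 rises to a double bond, and C8-N6 drops to a double bond. The formal charges on N1 and N6 are absent from the right-hand side.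

Right-hand side less left-hand side, taken between the reactant and the product, each at its lowest located minimum: that is either member's reaction energy; a difference of 1.0 kcal/mol or less is too close to call; above that, the lower reaction energy is the more negative or less positive one; the reaction energies compared are electronic ones, for the gas phase; reactants and products keep the structures optimised at B3LYP-D3(BJ)/def2-SVP, at whichever level their energy is computed. At M06-2X/def2-TZVP, -29.0 kcal/mol is computed as the reaction energy of the 4-nitrophenyl member, -31.5 kcal/mol as that of the 4-(trifluoromethyl)phenyl member: a difference of 2.5 kcal/mol, and the 4-(trifluoromethyl)phenyl member lies lower. At ωB97M-V/def2-TZVP the reaction energy of the 4-nitrophenyl member is -32.3 kcal/mol and that of the 4-(trifluoromethyl)phenyl member -34.9 kcal/mol: a difference of 2.6 kcal/mol, and the 4-(trifluoromethyl)phenyl member lies lower. The difference, the 4-(trifluoromethyl)phenyl member's reaction energy less the 4-nitrophenyl member's, is itself a reaction energy: that of a formal exchange, the 4-(trifluoromethyl)phenyl member's reaction run forwards and the 4-nitrophenyl member's run backwards. Between M06-2X/def2-TZVP and ωB97M-V/def2-TZVP the shifts in reaction energy are -3.3 kcal/mol for the 4-nitrophenyl member, -3.4 kcal/mol for the 4-(trifluoromethyl)phenyl member; the difference was -2.5 kcal/mol and becomes -2.6 kcal/mol: a change of 0.1 kcal/mol. For this class the count runs over 56 pairs, which draw on 53 reactions: a reaction energy shifts by 3.4 kcal/mol in the median, a difference by 0.1 kcal/mol (sizes only); eight in ten differences change by 0.3 kcal/mol at most; a lower member is named at M06-2X/def2-TZVP in 33 pairs; at ωB97M-V/def2-TZVP that member stays lower in 33, gives way in none, and the call is too close in none; this pair is part of that count. For one more pair from the class, no correction is applied: the difference at M06-2X/def2-TZVP is taken over at ωB97M-V/def2-TZVP, and eight times out of ten that misses by 0.3 kcal/mol or less; of the 33 ranked pairs the ranking survives in 33; single reaction energies are shifted at least twice as much, 3.4 kcal/mol against 0.1 kcal/mol in the median; what is measured is the change of level, not the error of either level. The rule, applied to this pair, misses by 0.1 kcal/mol, within the 0.3 kcal/mol allowed; at M06-2X/def2-TZVP as at ωB97M-V/def2-TZVP, the lower reaction energy belongs to the 4-(trifluoromethyl)phenyl member.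

How often such an estimate holds was counted on some computed cases of the class; for further cases it may hold less often.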